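Which groups sit at the reacting atoms of `[CH2:5]=[NH+:2][CH2-:3].c1cc([C:4]#[CH:9])co1>>c1cc([C:4]2=[CH:9][CH2:5][NH:2][CH2:3]2)co1`? C4 carries the furan ring, and C9 carries one hydrogen. C3 and C5 are methylene ends on either side of N2, which bears one hydrogen and a formal positive charge, while C3 bears the formal negative charge. C3-C4 and C5-C9 form, and a five-membered ring closes. C5-N2 drops to a single bond, and C9-C4 ends as the ring double bond.

The step drawn here, read from left to right, is a 1,3-dipolar cycloaddition of an azomethine ylide to an alkyne.

What should the climb cost? The forecaster reasoned that the ylide would be a very reactive partner because nothing would withdraw charge from its carbon ends. It reasoned that the alkyne would add some cost because its linear framework must bend. It also expected the furan conjugation to be partly lost at the transition state.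

What should the reaction release? The forecaster reasoned that two new carbon-carbon sigma bonds would replace one weak alkyne pi bond and the high-energy pi system of the ylide. It expected the charge separation of the dipole to be quenched and the product double bond to stay conjugated to the furan ring.

How high is the saddle point in the calculation? Unless something else is named, an energy here is an electronic energy at ωB97M-V/def2-TZVP on geometries from B3LYP-D3(BJ)/def2-SVP in the gas phase and a barrier is counted from the separated molecules. The step has a barrier of 1.7 kcal/mol in electronic energy above the separated molecules at ωB97M-V/def2-TZVP//B3LYP-D3(BJ)/def2-SVP in the gas phase. For the climb itself, the blind forecast of 6.0 kcal/mol for the barrier in electronic energy above the separated molecules at ωB97M-V/def2-TZVP//B3LYP-D3(BJ)/def2-SVP in the gas phase proved 4.3 kcal/mol too high. The same saddle point stands at a barrier of 4.6 kcal/mol in electronic energy above the complex of the two partners at ωB97M-V/def2-TZVP//B3LYP-D3(BJ)/def2-SVP in the gas phase.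

What happens to the separated-molecule figure as the kind of energy changes? Zero-point energy comes first, and the step shows a barrier of 3.1 kcal/mol in electronic energy with zero-point energy above the separated molecules at ωB97M-V/def2-TZVP//B3LYP-D3(BJ)/def2-SVP in the gas phase. Enthalpy comes next, with a barrier of 2.6 kcal/mol in enthalpy above the separated molecules at ωB97M-V/def2-TZVP//B3LYP-D3(BJ)/def2-SVP in the gas phase.

Free energy opens the next question, that of the low modes. The harmonic treatment gives a barrier of 13.9 kcal/mol in free energy (harmonic, 1 atm) above the separated molecules at ωB97M-V/def2-TZVP//B3LYP-D3(BJ)/def2-SVP in the gas phase. The treatment after Grimme gives a barrier of 14.8 kcal/mol in free energy (low modes after Grimme, 1 atm) above the separated molecules at ωB97M-V/def2-TZVP//B3LYP-D3(BJ)/def2-SVP in the gas phase.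

Which reference does a free energy use? The standard state of a free energy for dissolved species is the reference concentration at which every molecule is taken to stand. On that footing, the harmonic treatment gives a barrier of 12.0 kcal/mol in free energy (harmonic, 1 M) above the separated molecules at ωB97M-V/def2-TZVP//B3LYP-D3(BJ)/def2-SVP in the gas phase. The treatment after Grimme gives a barrier of 12.9 kcal/mol in free energy (low modes after Grimme, 1 M) above the separated molecules at ωB97M-V/def2-TZVP//B3LYP-D3(BJ)/def2-SVP in the gas phase.

Where does the step lead? The path closes with a -84.0 kcal/mol reaction energy in electronic energy between the minima at the two ends of the path at ωB97M-V/def2-TZVP//B3LYP-D3(BJ)/def2-SVP in the gas phase. The geometry level gives a -78.7 kcal/mol reaction energy in electronic energy between the minima at the two ends of the path at B3LYP-D3(BJ)/def2-SVP in the gas phase. The separate molecules show a -88.3 kcal/mol reaction energy in electronic energy between the separate, relaxed molecules of the two sides at ωB97M-V/def2-TZVP//B3LYP-D3(BJ)/def2-SVP in the gas phase. The blind forecast of -68.0 kcal/mol for the reaction energy in electronic energy between the separate, relaxed molecules of the two sides at ωB97M-V/def2-TZVP//B3LYP-D3(BJ)/def2-SVP in the gas phase proved 20.3 kcal/mol too high.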